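Question: how does the step `CO[C:6]1=[C:8](F)[CH2:1][O:3][C:7](=O)[CH2:9]1>>CO[C:6]([C:8](F)=[CH2:1])=[CH2:9].O=[C:7]=[O:3]` run, in which sequence do its bonds change, and what barrier does it have?

Start with what stands on the reacting atoms. The reactant is a six-membered ring that holds one ring oxygen and one ring double bond. That double bond joins C6 and C8. C6 carries a methoxy group, and C8 carries a fluorine atom. Next to C8 lies C1, a methylene carbon bonded to the ring oxygen O3. O3 is bonded in turn to C7, the carbonyl carbon of the ester group. The ring closes through C9, a second methylene carbon between C7 and C6. The methoxy group and the fluorine thus stand on the two ends of the ring double bond, with one methylene carbon on either side of that pair.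

Comparing the two sides of the reaction shows which bonds must change. Two ring bonds break: C9-C7 and C1-O3. C7 leaves with both of its oxygens as carbon dioxide, and O3-C7 rises to a double bond. The four carbons C9, C6, C8 and C1 remain as the diene `[CH2:1]=[C:8](F)[C:6](=[CH2:9])OC`. C9-C6 rises to a double bond, C8-C1 rises to a double bond, and C6-C8 drops to a single bond. The methoxy group stays on C6, and the fluorine stays on C8.

As drawn, from left to right, this step is a retro-hetero-Diels-Alder loss of carbon dioxide from a 3,6-dihydro-2-pyranone to a diene.

What should one expect from the structures alone? The forecaster reasoned that the very stable carbon dioxide and the conjugated diene would make the step strongly exothermic. The forecaster concluded that this would place the transition state early. The forecaster argued that stretching C1-O3 would develop positive character at C1. The forecaster expected the fluorine on C8 and the methoxy group to stabilise that character through a developing allyl system, but was mistaken about the fluorine, which stands on the middle carbon of that system and so cannot share the charge. The forecaster judged C9-C7 to be the stiffer bond, and it expected that bond to lag behind C1-O3. The forecaster pictured a single stage through one saddle with no intermediate. On the forecaster's premise about the allyl system, the methoxy group and the fluorine should also lower the barrier somewhat by stabilising a polarised transition state.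

Now to the path itself. Energies are given in electronic energy at B3LYP-D3(BJ)/def2-SVP in the gas phase, unless something else is named, and a barrier is counted from the minimum at the reactant end of the path. Bond orders are Wiberg bond orders in the IAO basis.

The two bonds to read along the path are the ring bonds that break, the carbon-carbon bond on one side of the ring and the carbon-oxygen bond on the other. The first point to inspect lies close to the start of the stretch in which they change. 2% into the stretch of the path in which the bonds change, the electronic energy at B3LYP-D3(BJ)/def2-SVP in the gas phase stands at 10.9 kcal/mol above the minimum at the reactant end of the path; C9-C7 is 1.53 Å long (bond order 0.94), C1-O3 is 1.55 Å long (0.86).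

The next place to look is the top of the climb. Where does the transition state lie? The transition state comes at 45% of the stretch of the path in which the bonds change. Turn to the two ring bonds there: 45% into the stretch of the path in which the bonds change, the electronic energy at B3LYP-D3(BJ)/def2-SVP in the gas phase stands at 29.9 kcal/mol above the minimum at the reactant end of the path; C9-C7 is 1.66 Å long (bond order 0.75), C1-O3 is 2.15 Å long (0.31). At 45% of that stretch the path is not yet at its end: the energy there lies 38.4 kcal/mol above the minimum at the product end of the path. The step has a -8.5 kcal/mol reaction energy in electronic energy between the minima at the two ends of the path at B3LYP-D3(BJ)/def2-SVP in the gas phase.

What is the height of the saddle point? The calculation gives a barrier of 29.9 kcal/mol in electronic energy above the minimum at the reactant end of the path at B3LYP-D3(BJ)/def2-SVP in the gas phase. Beside it stands a barrier of 34.6 kcal/mol in electronic energy above the minimum at the reactant end of the path at ωB97M-V/def2-TZVP//B3LYP-D3(BJ)/def2-SVP in the gas phase. On the height, the blind forecast of 32.0 kcal/mol for the barrier in electronic energy above the minimum at the reactant end of the path at B3LYP-D3(BJ)/def2-SVP in the gas phase was 2.1 kcal/mol too high. The blind forecast that the transition state would be early does not hold: judged by how far the bond changes have come, the transition state is central.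

Do the two ring bonds change together or one after the other? C1-O3 is further along than C9-C7 at the transition state. C1-O3 reaches half of its change at 34% of the stretch of the path in which the bonds change, and C9-C7 reaches half of its change at 65% of that stretch. Turning to the sequence, the blind forecast that C1-O3 would change before C9-C7 along the path holds: along the path C9-C7 lags behind C1-O3. As to the shape of the path, the forecast that the path would run in one stage holds: the path runs in one stage.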